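`C[C:2]1=[CH:5][CH2:8][S:1](=O)(=O)[CH2:7][CH:4]=[C:10]1c1ccc(F)cc1>>C/[C:2]([CH:5]=[CH2:8])=[C:10](\c1ccc(F)cc1)[CH:4]=[CH2:7].O=[S:1]=O`

`C[C:2]1=[CH:5][CH2:8][S:1](=O)(=O)[CH2:7][CH:4]=[C:10]1c1ccccn1>>C/[C:2]([CH:5]=[CH2:8])=[C:10](\c1ccccn1)[CH:4]=[CH2:7].O=[S:1]=O`

Taken from left to right as drawn, the one reaction is a cheletropic loss of sulfur dioxide from a 2,7-dihydrothiepine 1,1-dioxide to a hexa-1,3,5-triene whose middle double bond is cis along the chain and so is the other.

The single change between the two structures is the group on C10: the 4-fluorophenyl member carries a 4-fluorophenyl ring there, and the 2-pyridyl member carries a 2-pyridyl ring, attached through the carbon next to the ring nitrogen. On the left-hand side of each member stands one molecule, built on a seven-membered ring that holds a sulfur with two oxygens. In that ring S1 sits between the methylene carbons C8 and C7, and the two double bonds are C5-C2 and C10-C4. On the right-hand side of each member stand two molecules: sulfur dioxide, which holds S1, and an open carbon chain running C8, C5, C2, C10, C4, C7.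

The bond changes are the same in both members. C8-S1 and C7-S1 break. C5-C2 and C10-C4 each drop to a single bond. C8-C5, C2-C10 and C4-C7 each rise to a double bond.

The changed group sits directly on C10, an atom whose bonds change. On the left-hand side C10 belongs to the C10-C4 double bond; on the right-hand side it belongs to the C2-C10 double bond. C10 is bonded to neither C7 nor C8: C4 stands between C10 and C7, and C2 and C5 stand between C10 and C8. The fluorine and the ring nitrogen lie further off, inside the group.

At neither level is a structure relaxed again: reactants and products stand as optimised at B3LYP-D3(BJ)/def2-SVP; either member's reaction energy is a difference between the separate, relaxed molecules of the two sides: right-hand side less left-hand side; reaction energies are ranked with their signs, the more negative being the lower, and not ranked at 1.0 kcal/mol or less apart; gas phase and electronic energy are common to the four reaction energies.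

At M06-2X/def2-TZVP, 24.1 kcal/mol is computed as the reaction energy of the 4-fluorophenyl member, 25.6 kcal/mol as that of the 2-pyridyl member; the two differ by 1.5 kcal/mol, with the 4-fluorophenyl member the lower.

At ωB97M-V/def2-TZVP the 4-fluorophenyl member shows a reaction energy of 24.1 kcal/mol, the 2-pyridyl member one of 25.6 kcal/mol, so that the 4-fluorophenyl member lies 1.5 kcal/mol lower.

On paper, the 2-pyridyl member's reaction forwards and the 4-fluorophenyl member's backwards add up to an exchange, whose energy is the 2-pyridyl member's reaction energy less the 4-fluorophenyl member's.

The shifts from M06-2X/def2-TZVP to ωB97M-V/def2-TZVP are 0.0 kcal/mol (the 4-fluorophenyl member) and 0.0 kcal/mol (the 2-pyridyl member); the difference is +1.5 kcal/mol both times: unchanged to the tenth.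

In this class, where 128 pairs of 92 reactions are counted, a pair's difference changes by a median of 0.2 kcal/mol, against 0.1 kcal/mol for a reaction energy alone, both as sizes; in eight pairs out of ten the change is 0.4 kcal/mol or less; a lower member can be named at M06-2X/def2-TZVP in 71 pairs: at ωB97M-V/def2-TZVP the same member is lower in 67, the other in none, and the call is too close in 4; this pair is part of that count.

Given a further pair from this class, the difference at M06-2X/def2-TZVP is kept as the estimate at ωB97M-V/def2-TZVP, with 0.4 kcal/mol either way covering eight cases out of ten; the ranking is kept in 67 of 71 ranked pairs; single reaction energies are shifted no more than differences in this class: 0.1 kcal/mol against 0.2 kcal/mol in the median; agreement between the two settings is counted; the accuracy of either level is a separate matter.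

The rule holds exactly here: the difference is the same to the tenth at both settings; the ranking is the same both times: the 4-fluorophenyl member lies lower at M06-2X/def2-TZVP and at ωB97M-V/def2-TZVP.

How often such an estimate holds was counted on some computed cases of the class; for further cases it may hold less often.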